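What does the barrier of this step come to when one saddle point is taken to other levels of theory?

Let us begin with the structures, because every number below belongs to them: `Fc1ccc([C:9]([CH:5]=[CH2:7])=[CH2:3])cc1.N#C/[CH:8]=[CH:2]/Cl>>N#C[C@H:8]1[CH2:3][C:9](c2ccc(F)cc2)=[CH:5][CH2:7][C@@H:2]1Cl`. In the diene, C9 carries the para-fluorophenyl group and stands between C3, a methylene end, and C5, which is joined to the second methylene end, C7. In the other molecule, C8 carries the cyano group and C2 carries the chlorine, and these two carbons share a double bond. C3, C5 and C7 carry only hydrogens.

As drawn, from left to right, this step is a Diels-Alder reaction.

Two bonds form, C7-C2 and C3-C8. C9-C3 drops to a single bond, C7-C5 drops to a single bond, and C2-C8 drops to a single bond, while C5-C9 rises to a double bond. The product, as drawn, is a six-membered ring with its remaining double bond between C5 and C9 and with the chlorine and the cyano group on neighbouring ring carbons. At the saddle point the reacting atoms form a ring of six atoms, and its shape is exo.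

That saddle point and the minima on both sides were optimised at B3LYP-D3(BJ)/def2-SVP. Each further level here is a single point on those structures. Three questions are open. How high is the barrier at the level of the geometry itself? What does each further level give for the barrier and the reaction energy? And how large is each shift?

The level is B3LYP-D3(BJ)/def2-SVP in the gas phase, the energies are given in electronic energy and a barrier is counted from the separated molecules, unless something else is named. For the geometry's own level, the calculation arrives at a barrier that comes to 11.1 kcal/mol in electronic energy above the separated molecules at B3LYP-D3(BJ)/def2-SVP in the gas phase. Across the whole step there is a reaction energy that comes to -49.8 kcal/mol in electronic energy between the separate, relaxed molecules of the two sides at B3LYP-D3(BJ)/def2-SVP in the gas phase.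

Now for the older of the two single-point names, B3LYP/6-31G(d). The saddle point here stands at a barrier that comes to 21.3 kcal/mol in electronic energy above the separated molecules at B3LYP/6-31G(d)//B3LYP-D3(BJ)/def2-SVP in the gas phase. The whole step comes out with a reaction energy that comes to -40.8 kcal/mol in electronic energy between the separate, relaxed molecules of the two sides at B3LYP/6-31G(d)//B3LYP-D3(BJ)/def2-SVP in the gas phase. From B3LYP-D3(BJ)/def2-SVP to B3LYP/6-31G(d)//B3LYP-D3(BJ)/def2-SVP the barrier, counted from the separated molecules, rises by 10.2 kcal/mol; both barriers are in electronic energy in the gas phase.

The remaining level is ωB97X-D/6-311+G(d,p), a different functional with a different basis set. For this saddle point we find a barrier that comes to 17.5 kcal/mol in electronic energy above the separated molecules at ωB97X-D/6-311+G(d,p)//B3LYP-D3(BJ)/def2-SVP in the gas phase. The step as a whole has a reaction energy that comes to -51.9 kcal/mol in electronic energy between the separate, relaxed molecules of the two sides at ωB97X-D/6-311+G(d,p)//B3LYP-D3(BJ)/def2-SVP in the gas phase. From B3LYP-D3(BJ)/def2-SVP to ωB97X-D/6-311+G(d,p)//B3LYP-D3(BJ)/def2-SVP the barrier, counted from the separated molecules, rises by 6.4 kcal/mol; both barriers are in electronic energy in the gas phase.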